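`c1c[n:4]([CH3:1])[c:6](-[c:9]2[n:3](c3c([n:5]2)cc(C(NC2(C(Nc4ccc(cc4)/C=C/C(O)=O)=O)CCC2)=O)cc3)[CH:8]2CCCCC2)[cH:2]1`

Start with the methyl group on N4 and the cyclohexyl ring on N3, which flank the bond C6-C9 in this compound: `c1c[n:4]([CH3:1])[c:6](-[c:9]2[n:3](c3c([n:5]2)cc(C(NC2(C(Nc4ccc(cc4)/C=C/C(O)=O)=O)CCC2)=O)cc3)[CH:8]2CCCCC2)[cH:2]1`

The moving part is that bond, which joins the pyrrole at C6 to the benzimidazole at C9. No bond forms or breaks: this is the passage of two joined aromatic rings through a common plane. From the benzene ring of the benzimidazole, a chain runs out through an amide, a four-membered ring, a second amide and a cinnamic acid tail. Of the four atoms beside the axis, N4 bears a methyl group, C2 bears a hydrogen, N3 bears a branched alkyl carbon and N5 is bare. The energies and coordinates were taken from OrbMol v2 (a neural network potential).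

The forecaster, with only the drawing and the motion in hand, began from the two five-membered rings, whose outward-splayed exocyclic angles hold neighbouring groups farther apart than in a biaryl of six-membered rings. Conjugation between the electron-rich pyrrole and the electron-poor imidazole part was taken to favour flatness, with crowding standing in its way at the start. The forecaster placed the methyl on the N5 side, where it met only a lone pair and might gain a weak attraction, and left the small H2 on the cyclohexyl side. H2 still pressed on the ring methine H8 and the methylene groups beside it, and from this the forecaster judged the rings substantially twisted, somewhat more than in a simple methyl analogue. The flat form asked for was judged the kinder of the two, as the alternative forced the methyl against the cyclohexyl. Reaching it cost the H2 to H8 contact and some compression of the methyl against N5, while conjugation repaid part of that and the cyclohexyl could tilt and the ring angles open, leaving a modest barrier. The distant amide and acid arm was set aside as playing no real part.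

Now the calculation, walked from the starting form across the top of the barrier to the final form. At the top of the barrier N4 faces N5 and C2 faces N3. In the starting form the twist of one ring against the other is about 40°, at the top of the barrier 1°, in the final form about 40°. The guess for the twist at the start, 46°, lay about 6° too wide. Take the two edges of the ring pair in turn. On the edge where N4 faces N5, the closest contact at the top of the barrier is H1···N5 at 2.54 Å. At the top of the barrier, where C2 meets N3, H2···H8 is down to 1.73 Å. The angle C6-C9-N3 is 123° in the starting form, 127° at the top of the barrier and 123° in the final form. The potential approximates ωB97M-V with def2-TZVPD. C6-C9 keeps the value 1.46 Å from start to end. Then come the energies. Counting starts at the first minimum, with gas-phase electronic energy, unless said otherwise. The passage costs a barrier of 4.2 kcal/mol in electronic energy. The barrier is that of a single starting conformer. For the barrier in electronic energy the forecast came to 4.5 kcal/mol, 0.3 kcal/mol too high. The same passage carries a free energy barrier of 5.4 kcal/mol at 298 K (low modes after Grimme). End minus start comes to 0.2 kcal/mol in electronic energy, and the two count as level. In free energy at 298 K, end minus start is 0.1 kcal/mol. Only this passage was computed, not the one that brings N4 past N3.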